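`COC(OC)/[CH:5]=[CH:2]\[O:8][CH2:1][CH:4]=[CH2:3]`

Two bonds carry this rearrangement: C5-C3 forms and O8-C1 breaks. In the reactant `COC(OC)/[CH:5]=[CH:2]\[O:8][CH2:1][CH:4]=[CH2:3]` the oxygen O8 links the vinylic carbon C2 to the allylic methylene C1, and C5 bears the dimethyl acetal group. In the product `COC(OC)[C@@H:5]([CH2:3][CH:4]=[CH2:1])[CH:2]=[O:8]` the drawn structures show what goes with that exchange. C2-O8 rises to a double bond, the aldehyde carbonyl, and C1-C4 rises to a double bond; C5-C2 drops to a single bond, and C4-C3 drops to a single bond. The reacting atoms form a ring of six atoms at the transition state, in a chair shape.

How high is this saddle point, and how does the answer depend on the kind of energy quoted and on the starting point of the count? A convention comes before any number: energies are given in electronic energy at ωB97M-V/def2-TZVP//B3LYP-D3(BJ)/def2-SVP in the gas phase, unless something else is named, and a barrier is counted from the reactant at its lowest located minimum.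

For the bare electronic energy the calculation gives a 30.4 kcal/mol barrier in electronic energy above the reactant at its lowest located minimum at ωB97M-V/def2-TZVP//B3LYP-D3(BJ)/def2-SVP in the gas phase. What does zero-point energy do to it? Here going from electronic energy to electronic energy with zero-point energy at B3LYP-D3(BJ)/def2-SVP in the gas phase moves the barrier, counted from the reactant at its lowest located minimum, by 0.9 kcal/mol, which counts as about the same. Next comes the thermal correction, and going from electronic energy to enthalpy at B3LYP-D3(BJ)/def2-SVP in the gas phase lowers the barrier, counted from the reactant at its lowest located minimum, by 1.6 kcal/mol; the result is a 28.9 kcal/mol barrier in enthalpy above the reactant at its lowest located minimum at ωB97M-V/def2-TZVP//B3LYP-D3(BJ)/def2-SVP in the gas phase.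

The free energy of activation is the difference in free energy between the transition state and the chosen reference minimum, and it is the quantity that enters a rate expression. For this step the harmonic treatment yields a 32.1 kcal/mol barrier in free energy (harmonic, 1 atm) above the reactant at its lowest located minimum at ωB97M-V/def2-TZVP//B3LYP-D3(BJ)/def2-SVP in the gas phase. How are the low-frequency modes handled? With the alternative treatment the computed value is a 31.0 kcal/mol barrier in free energy (low modes after Grimme, 1 atm) above the reactant at its lowest located minimum at ωB97M-V/def2-TZVP//B3LYP-D3(BJ)/def2-SVP in the gas phase. What of the standard state? The harmonic figure then appears as a 32.1 kcal/mol barrier in free energy (harmonic, 1 M) above the reactant at its lowest located minimum at ωB97M-V/def2-TZVP//B3LYP-D3(BJ)/def2-SVP in the gas phase.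

There remains the starting point of the count. One molecule rearranges, so no pair of separated partners enters. The reaction path ends on the reactant side in a minimum of its own. For that starting point the computed value is a 30.4 kcal/mol barrier in electronic energy above the minimum at the reactant end of the path at ωB97M-V/def2-TZVP//B3LYP-D3(BJ)/def2-SVP in the gas phase.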